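In `c1ccc(O/[C:9]([CH3:3])=[CH:4]/[CH:1]=[O:2])cc1>>c1ccc(O[C:9](=[CH2:3])/[CH:4]=[CH:1]\[OH:2])cc1`, H3-O2 has to be made and H3-C3 has to be broken.

The step drawn here, read from left to right, is a [1,5] sigmatropic shift of hydrogen from a methyl group, cis to the carbonyl group, to the oxygen of an enone or enal, giving a dienol.

What are the two molecules? The reactant is an enal whose carbonyl group consists of C1 and O2. Its carbon chain runs from C1 through C4 to C9, and C3 is the methyl carbon on C9. The product is a dienol, with its hydroxyl group on C1 and a methylene end at C3.

Which bonds change in the drawing? H3 passes from C3 to O2. C1-O2 drops to a single bond, and C4-C1 rises to a double bond. C9-C4 drops to a single bond, and C3-C9 rises to a double bond.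

What sits at the reacting atoms? C9 carries a phenoxy group, bound through its ether oxygen, beside C3 and C4. C4 and C1 each carry one hydrogen. C3 carries two hydrogens beside H3. O2 has no substituent in the reactant.

The zero of every barrier is the reactant at its lowest located minimum; barriers are told in electronic energy, at B3LYP-D3(BJ)/def2-SVP; no structure was relaxed in a solvent model: each such model acts on the gas-phase geometries as they are.

The barrier of this step is 27.4 kcal/mol in the gas phase, 28.5 kcal/mol in a conductor-like polarizable continuum model of acetonitrile; that makes a shift of +1.1 kcal/mol.

With 169 steps of this class counted, the median of the shifts is +1.1 kcal/mol, and +0.7 kcal/mol to +1.5 kcal/mol is the span of eight in ten; this step is one of the counted; it lies within that span.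

As for a further step of this class, the class's rule gives that step's barrier in the conductor-like model of acetonitrile as the one in the gas phase plus 1.1 kcal/mol; the margin that goes with the estimate is 0.4 kcal/mol, the farthest that the span runs from its median; the margin is on the shift alone, not on how true the continuum model is.

Put to this step, the rule gives 27.4 kcal/mol plus 1.1 kcal/mol, or 28.5 kcal/mol: to the tenth the barrier computed in the conductor-like model of acetonitrile; with nothing added the gap would be 1.1 kcal/mol.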